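I read the reactant, `C[CH:7](N)[CH:6](C)[CH2:9][O:3]O`. C7 carries a methyl group and the amine group. C6 carries a methyl group and is bonded to C7. C9 is a methylene carbon on C6, and O3 on C9 begins the hydroperoxy group. I read the product, `C[CH:7](N)[CH2:9][CH:6](C)[O:3]O`. C9 now stands between C7 and C6, and O3 sits on C6. That is my reading of the drawing, and I commit to it.

I list the changes. C7-C9 forms. C6-O3 forms. C7-C6 breaks. C9-O3 breaks. So two bonds form and two bonds break. The reacting atoms are C7, C6, C9 and O3.

What would one expect from this alone? The forecaster reasoned that both groups would have to be bonded to two carbons at once at the transition state, and it thought nothing here would stabilise that. It expected a costly exchange. It also expected O3 to lean toward C6 and to weaken its hold on C9. That bridging should then draw C7 toward C9. The forecaster expected C7-C9 to develop before C7-C6 released. The forecaster reasoned that the oxygen would move ahead of the carbon, so the path should run in two stages. The forecaster judged the two ends close in energy, so the transition state should sit near the middle of the path.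

Now I turn to the calculation. The level is B3LYP-D3(BJ)/def2-SVP in the gas phase and the energies are given in electronic energy, unless something else is named; a barrier is counted from the minimum at the reactant end of the path. Bond orders are Wiberg bond orders in the IAO basis.

Where does the transition state lie? The transition state lies at 47% of the stretch of the path in which the bonds change. I watch C7-C6 and C9-O3 here. At 47% of the stretch of the path in which the bonds change the electronic energy at B3LYP-D3(BJ)/def2-SVP in the gas phase is 89.6 kcal/mol above the minimum at the reactant end of the path, with C7-C9 at 2.20 Å (bond order 0.32), C6-O3 at 2.37 Å (0.18), C7-C6 at 2.42 Å (0.23), C9-O3 at 2.12 Å (0.23). The blind forecast that the transition state would be central holds: the four forming and breaking bonds have made 51% of their change in bond order at the transition state, on average: by that measure (under 40% early, over 60% late) it is central; where it lies on the way, in per cent of the stretch, is another measure.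

Now the height of the pass. The climb comes out as a barrier in electronic energy above the minimum at the reactant end of the path at ωB97M-V/def2-TZVP//B3LYP-D3(BJ)/def2-SVP in the gas phase that comes to 98.4 kcal/mol. Beside it stands a barrier in electronic energy above the minimum at the reactant end of the path at B3LYP-D3(BJ)/def2-SVP in the gas phase that comes to 89.6 kcal/mol. The blind forecast of 58.0 kcal/mol for the barrier in electronic energy above the minimum at the reactant end of the path at B3LYP-D3(BJ)/def2-SVP in the gas phase came out 31.6 kcal/mol too low.

Which carbon bond moves first, C7-C9 or C7-C6? The blind forecast that C7-C9 would change before C7-C6 along the path does not hold: along the path C7-C6 changes before C7-C9. I pin that down with the carbon bonds: C7-C6 is half changed at 32% of the stretch of the path in which the bonds change, and C7-C9 is half changed at 55% of that stretch. The oxygen bonds come next. Along the path C9-O3 changes before C6-O3. I note the two values: C9-O3 is half changed at 34% of the stretch of the path in which the bonds change, and C6-O3 is half changed at 67% of that stretch. The blind forecast that the oxygen would move ahead of the carbon does not hold: C7-C9 is half changed before C6-O3.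

How many stages does the path have? The blind forecast that the path would run in two stages does not hold: the path has a single stage.

I look at C7-C9 and C6-O3 once more. At 99% of the stretch of the path in which the bonds change the electronic energy at B3LYP-D3(BJ)/def2-SVP in the gas phase is 25.0 kcal/mol above the minimum at the reactant end of the path, with C7-C9 at 1.58 Å (bond order 0.95), C6-O3 at 1.83 Å (0.76), C7-C6 at 2.64 Å (0.01), C9-O3 at 2.51 Å (0.01).

At 99% of that stretch the path is not yet at its end: the energy there lies 26.8 kcal/mol above the minimum at the product end of the path. The calculation gives a reaction energy of -1.8 kcal/mol in electronic energy between the minima at the two ends of the path at B3LYP-D3(BJ)/def2-SVP in the gas phase.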